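How much does the barrier of this step depend on the kind of calculation, and what do I allow for on a next step of its class?

Let us start with what the drawing shows, `C[C@@:8](N)([CH2:4]O)[CH2:6][O:9]N>>C[C@:8](N)([O:9]N)[CH2:6][CH2:4]O`: C8 is a quaternary carbon that carries a methyl group, an amino group and two methylene carbons, C4 and C6. A carbon-carbon bond forms, a carbon-oxygen bond forms, a carbon-carbon bond breaks and a carbon-oxygen bond breaks: this pattern the step shares with the other members of its class, steps that start from one molecule, all from two public data sets, all recomputed alike. Membership goes by the changing bonds and by which of them share an atom, not by what else the molecule bears; the largest member has 10 non-hydrogen atoms.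

Now take the two arms on C8 in turn. C4 bears a hydroxyl group, and on this arm C8-C4 is the bond that breaks. C6 bears O9, and O9 in turn bears an amino group, with the nitrogen bonded straight to the oxygen; on this arm C6-O9 is the bond that breaks. No atom of the molecule carries a formal charge as drawn. At the saddle point the reacting atoms C4, C6, C8 and O9 form a ring of four atoms. In the product, C6-C4 forms and C8-O9 forms: C8 now bears O9 with its amino group, and C6 bears C4 with its hydroxyl group.

Barriers from the minimum at the reactant end of the path, in electronic energy, in the gas phase, on geometries optimised at B3LYP-D3(BJ)/def2-SVP. 80.0 kcal/mol at B3LYP-D3(BJ)/def2-SVP, 86.8 kcal/mol at ωB97M-V/def2-TZVP: this step's barrier moves by +6.8 kcal/mol between the two. In its class, 95 steps computed alike, the same change comes to +4.9 kcal/mol in the median and to between +1.5 kcal/mol and +8.1 kcal/mol in eight of ten: this step lies inside that span. Take the barrier at B3LYP-D3(BJ)/def2-SVP of a next step computed alike and add the median of its class; the barrier at ωB97M-V/def2-TZVP should lie within 3.4 kcal/mol of that: in the class itself that held for eight of ten or more of the steps. If nothing is added, this step's barrier at B3LYP-D3(BJ)/def2-SVP is 6.8 kcal/mol off the one at ωB97M-V/def2-TZVP; the class's median added gives a sum of 84.9 kcal/mol, 1.9 kcal/mol away: within the allowance. This step is one of the 95 steps counted.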